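A carbonyl group between an alkene carbon and an oxime carbon is the reacting part of `C=[C:2](C)[C:6](=[O:1])/[C:7](C)=N\O>>[O+:1]#[C-:6].C=[C:2](C)/[C:7](C)=N\O`. A carbon-carbon bond forms, two carbon-carbon bonds break and a carbon-oxygen double bond becomes a triple bond: this step and the other members of its class, steps that start from one molecule, taken from two public data sets and computed anew, share this pattern of bonds. For the class it counts which bonds change and which of them share an atom, nothing else in the molecule; no member has more than 10 non-hydrogen atoms.

What is the reactant? It is an open-chain ketone whose carbonyl carbon, C6, bears O1 and two carbon neighbours. C2 is the alkene neighbour: it carries a methyl group and a double bond to a terminal methylene group. C7 is the other neighbour: it carries a methyl group and a double bond to the nitrogen of the oxime, whose oxygen bears a hydrogen.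

Which bonds change, and between which atoms? Both bonds from C6 to carbon are lost: C6-C2 breaks and C6-C7 breaks. C7-C2 forms, a new bond between the two atoms that flank the carbonyl carbon in the reactant. C6-O1, a double bond in the ketone, is a triple bond in the departing fragment.

What is the shape at the saddle point? Three of the four labelled atoms form a ring there, and the other labelled atom lies outside it.

What comes out? Two molecules do: carbon monoxide, drawn with a formal positive charge on O1 and a formal negative charge on C6, and an oxime whose carbon C7 is bonded directly to the alkene carbon C2.

The geometries come from B3LYP-D3(BJ)/def2-SVP; the barriers, electronic energies in the gas phase, count from the minimum at the reactant end of the path. 78.5 kcal/mol at M06-2X/def2-TZVP, 79.7 kcal/mol at ωB97M-V/def2-TZVP: this step's barrier moves by +1.2 kcal/mol between the two. The 37 steps of its class computed alike show +1.3 kcal/mol in the median for that change, eight of ten between 0.0 kcal/mol and +2.0 kcal/mol: this step lies inside that span. To estimate the barrier at ωB97M-V/def2-TZVP of a next step computed alike, take its barrier at M06-2X/def2-TZVP, add the median of the class and keep 1.3 kcal/mol as allowance; eight of ten or more of the counted steps lay inside. This step itself: 78.5 kcal/mol at M06-2X/def2-TZVP against 79.7 kcal/mol at ωB97M-V/def2-TZVP, 1.2 kcal/mol apart; with the median added 79.8 kcal/mol, 0.1 kcal/mol apart: within the allowance. This step belongs to the 37 steps counted.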